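`[RhH2+:8]<-1<-2(<-[CH:6](=[CH2:4]2)Oc2c(cccc2)O[C@@H](C2=[N:7]CCN2)C)(<-[OH:3]C)<-[P:5](c2c([P:2]1(C)C)cccc2)(C)C`

Next to Rh8 sit two hydrides, one of them H8, and an alkene held side-on through C6 and C4, with an aryloxy group on C6. Here is the whole step on our board: `[RhH2+:8]<-1<-2(<-[CH:6](=[CH2:4]2)Oc2c(cccc2)O[C@@H](C2=[N:7]CCN2)C)(<-[OH:3]C)<-[P:5](c2c([P:2]1(C)C)cccc2)(C)C>>[RhH+:8]<-1(<-[OH:3]C)([C@H:6]([CH3:4])Oc2c(cccc2)O[C@@H](C2NCC[N:7]=2)C)<-[P:5](c2ccccc2[P:2]1(C)C)(C)C`

In the starting complex Rh8 carries bis(dimethylphosphino)benzene and methanol. P2 and P5 form a ring with Rh8 through the benzene backbone, and H3 sits on the methanol oxygen. The source of the energies and structures is OrbMol v2 (a neural network potential). The system is a singly charged cation, treated without a counterion. The step is an insertion of an alkene into one rhodium-hydrogen bond of a cationic dihydride. C4-H8 forms, and Rh8-H8 and Rh8-C4 pass into an agostic contact. On the product side we draw C6 as the carbon on Rh8, and C4 has become a methyl group carrying the former H8, while the second hydride stays on the metal. From the aryl ring a second oxygen leads to a stereocentre bearing a methyl group and a dihydroimidazole ring, and that ring carries N7.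

The drawing leaves us some questions. Does the alkene have to turn before H8 can reach C4? Does H8 leave the metal altogether once it sits on C4? Do P2 and P5 feel the change alike? Does the tether keep its contact with the methanol? And how tall is the climb?

At the start the alkene is already lined up with the bond from Rh8 to H8. We follow the moving hydrogen first. Rh8-H8 is 1.58 Å in the first minimum, 1.62 Å at the transition state and 1.88 Å in the second minimum. In the second minimum C4-H8 reads 1.17 Å. The saddle-point length of C4-H8 is left out, as the method fixes it less well. At the end H8 and C4 are held by Rh8 in an agostic contact, which the drawing omits. Now we look at the carbon that H8 reaches. In the first minimum Rh8-C4 is 2.28 Å, at the saddle point 2.23 Å, in the second minimum 2.33 Å. We turn to the old alkene and its other carbon. At the saddle point C6-C4 reads 1.42 Å; it is 1.37 Å in the first minimum and 1.49 Å in the second minimum. Rh8-C6 is 2.14 Å in the transition state and 2.04 Å in the second minimum. Next come the two phosphorus atoms on our board. Rh8-P2 is 2.37 Å in the first minimum, 2.33 Å at the saddle and 2.23 Å in the second minimum. Rh8-P5 is 2.24 Å in the first minimum, 2.30 Å at the transition state and 2.36 Å in the second minimum. Out on the tether we check the methanol. H3···N7 goes from 1.8 Å through 1.8 Å in the transition state to 1.9 Å.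

Now we write down the energies. OrbMol v2 approximates ωB97M-V/def2-TZVPD; a small network trained at this level on similar steps corrected the electronic energies. Electronic energies hold no zero-point energy, while a hydrogen moves in this step. Barriers start from the starting minimum, in gas-phase electronic energy. The climb from there meets a saddle point 3.4 kcal/mol above the start. The barrier comes from a single initial conformer. The step ends 4.0 kcal/mol below its start, and that leaves a return barrier of 7.4 kcal/mol. Forms with the ligands rearranged were not computed.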